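The bonds to be made and broken stand in `Brc1ccc(/[CH:7]=[CH:2]\[O:9][CH2:3][CH:5]=[CH2:8])cc1>>Brc1ccc([C@H:7]([CH2:8][CH:5]=[CH2:3])[CH:2]=[O:9])cc1`: C7-C8 has to form and O9-C3 has to break. Those are the only two bonds that appear or vanish as drawn.

Where do these two lie in the reactant? Reading along it from C7 gives an unbranched chain: C7 is double-bonded to C2, C2 carries O9, O9 carries C3, C3 carries C5, and C5 is double-bonded to C8. C7 and C8 are the two ends of this chain, and O9-C3 is its middle bond. So the new bond joins the ends, and the broken bond lies midway between them.

What must the remaining bonds of the chain do? With C8 as a new partner on C7, C7-C2 drops to a single bond. C5-C8 drops to a single bond as well. With O9-C3 gone, C2-O9 rises to a double bond, and C3-C5 rises to a double bond. All six changes belong to the same step.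

What do these changes build? The product `[CH2:3]=[CH:5][CH2:8][C@H:7]([CH:2]=[O:9])c1ccc(Br)cc1` is an aldehyde at C2. The allyl group was held on O9 through C3; it is now held on C7 through C8, and C3 is its methylene end, in a terminal alkene with C5. C7 carries a hydrogen, the aryl ring, C2 and C8, four different groups, and the product is drawn with one configuration at this centre.

What stays untouched? The aryl ring and its bromine, para to C7, appear unchanged on both sides, and no hydrogen moves from one carbon to another.

What shape does the saddle point have? At the transition state the reacting atoms C7, C2, O9, C3, C5 and C8 form a ring of six atoms, in a chair.

Energies are electronic, at B3LYP-D3(BJ)/def2-SVP; the barrier is counted from the minimum at the reactant end of the path; each number in a solvent rests on single points at the gas-phase geometries and is set against the gas phase; 0.5 kcal/mol or less counts as about the same. For this step the calculation gives a barrier of 25.2 kcal/mol in the gas phase.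

With the conductor-like model, acetonitrile lowers the barrier by 0.3 kcal/mol; toluene lowers it by 0.2 kcal/mol: both count as about the same as in the gas phase. With SMD, acetonitrile raises the barrier by 0.1 kcal/mol; toluene raises it by 0.1 kcal/mol: both count as about the same as in the gas phase. The conductor-like model and SMD lie within 0.5 kcal/mol of each other in the barrier, for each solvent.

Charges are IAO charges. The labelled atoms are the chain atoms C7, C2, O9, C3, C5 and C8 as drawn: at them C7-C8 forms, O9-C3 breaks, C2-O9 and C3-C5 each rise to a double bond, and C7-C2 and C5-C8 each drop to a single bond. At the transition state the labelled atoms bear 0.20 e more charge, signs aside, than at the reactant end of the path. Take 100 steps computed alike whose labelled atoms bear over 0.10 e more charge, signs aside, at the transition state: acetonitrile in the conductor-like model lowers the barrier in 73 of them, leaves it about the same in 20 and raises it in 7; this step is among the 20 with about the same barrier; in SMD acetonitrile leaves this step's barrier about the same.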